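Which bonds have to be made and broken in `CC(=O)c1ccc([C@H:6]2[CH:4]=[CH:7][CH2:2][C:8](=O)[O:3]2)cc1>>CC(=O)c1ccc(/[CH:6]=[CH:4]/[CH:7]=[CH2:2])cc1.O=[C:8]=[O:3]`? Two bonds break: C2-C8 and C6-O3. Look at the left-hand side, `CC(=O)c1ccc([C@H:6]2[CH:4]=[CH:7][CH2:2][C:8](=O)[O:3]2)cc1`, and you see a six-membered ring of C6, C4, C7, C2, C8 and O3, with a benzene ring attached to C6 and an acetyl group on that benzene ring, para to C6. On the right stand two molecules: the diene `C=C/C=C/c1ccc(C(C)=O)cc1` and carbon dioxide, `O=C=O`. The step drawn here, read from left to right, is a retro-hetero-Diels-Alder loss of carbon dioxide from a 3,6-dihydro-2-pyranone to a diene.

Now walk round the ring with me, atom by atom. Where do you start? Start at C8, the carbonyl carbon: it carries a doubly bonded oxygen outside the ring, and it is joined to the ring oxygen O3 and to C2. C2 is a methylene carbon with two hydrogens, set between C8 and C7. C7 and C4 each carry one hydrogen and share the carbon-carbon double bond of the ring. C6 stands between C4 and O3, carries one hydrogen and the aryl group, and is a stereocentre as drawn.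

What happens to these atoms? C2-C8 breaks and C6-O3 breaks, and those two cuts take C8 and O3 out of the ring as one unit, along with the carbonyl oxygen. That unit is the carbon dioxide, and in it O3-C8 rises to a double bond. What remains is a chain of four carbons: C6, C4, C7 and C2. In that chain C2-C7 rises to a double bond, C4-C6 rises to a double bond, and C7-C4 drops to a single bond. Notice that nothing new links two atoms that were apart: each bond made here is one that gains order between neighbours.

What do you find at the ends of the diene? C2 is the methylene end, with its two hydrogens. C6 is the other end, still carrying its hydrogen and the aryl group, and it is a stereocentre no longer. No hydrogen changes its carbon, and the acetyl group stays where it is, with none of its bonds changed.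

You now have two breaking bonds, C2-C8 and C6-O3, on one path from this ring to these two molecules. Where along that path does the saddle point stand, and where does this step stand among its kind?

A bond's progress is the share made of its change in Wiberg bond order from end to end of the path; the energies, electronic, in the gas phase, at B3LYP-D3(BJ)/def2-SVP, count from the minimum at the reactant end of the path. The barrier comes to 31.3 kcal/mol, the reaction energy to -6.0 kcal/mol. The saddle point in numbers: C2-C8 1.72 Å (bond order 0.67) and C6-O3 2.22 Å (bond order 0.26). On the mean the two breaking bonds have come 51% of their way at the saddle point; the 409 steps of its class computed alike show a median of 53%, eight of ten between 50% and 56%: this step lies at the lower edge of that span, within a point of its end. Of these steps the half with a reaction energy of -0.4 kcal/mol or under has its saddle points at a median of 53%, the other half at 54%: within a point of each other: in this class the two halves do not part; this step is of the half with the lower reaction energies. Three classes computed alike, in the order of their median reaction energies, each with that median and with the median of how far the bonds have come at its saddle points: 120 steps of the kind a 1,3-dipolar cycloaddition of an azomethine imine to an alkene: -37.5 kcal/mol, 31%; 2,117 steps of the kind a Claisen-type [3,3]-sigmatropic rearrangement of an allyl vinyl or allyl aryl ether, sulfide or amine: -16.3 kcal/mol, 44%; this step's own class, 409 steps: -0.4 kcal/mol, 53%. In 0 of every 100 steps of this step's class the bond that stands in C2-C8's place is further along at the saddle point than the one in C6-O3's, in 100 the other way round; in 0 the two are level or no call can be made; in this step C6-O3 is the further along. Within 3 points of the median of this step's class: there lie eight of ten or more of its steps, and so much a next step of the class has to allow for. With the geometries unchanged, a better level, ωB97M-V/def2-TZVP, gives this step a barrier of 38.5 kcal/mol.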